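How high is the barrier for this ring to lose dihydrogen, and which of the many numbers on offer counts as "the barrier"?

Start with the drawing, `COc1ccc([C:7]2=[CH:8][CH2:5]N(C)[CH2:9]2)cc1`. The ring has five atoms. The nitrogen carries a methyl group and is flanked by C5 and C9, and each of these ring carbons carries one of the hydrogens that will leave, H5 on C5 and H9 on C9. C7 bears the para-methoxyphenyl group and is double-bonded to C8. The product is the pyrrole `COc1ccc(-[c:7]2[cH:8][cH:5]n(C)[cH:9]2)cc1` plus dihydrogen. H5-C5 and C9-H9 break and H5-H9 forms, while C5-C8 and C7-C9 rise to double bonds and C8-C7 drops to a single bond.

From these structures one would expect a single transition state, with both hydrogens departing from the same face. The forecaster reasoned that stretching two strong carbon-hydrogen bonds would be demanding. It also thought that bringing the two hydrogens together across the ring would cost energy. The forecaster expected the nitrogen lone pair to help somewhat. For the whole step, the forecaster reasoned that two carbon-hydrogen bonds would be traded for one bond between the hydrogens and a carbon-carbon pi bond. It expected the gain from forming the pyrrole ring to be too weak to keep the step from ending uphill.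

Before any number, we need a convention: unless something else is named, an energy here is an electronic energy at ωB97M-V/def2-TZVP on geometries from B3LYP-D3(BJ)/def2-SVP in the gas phase, and a barrier is counted from the reactant at its lowest located minimum. On this footing the saddle point stands at a barrier of 48.3 kcal/mol in electronic energy above the reactant at its lowest located minimum at ωB97M-V/def2-TZVP//B3LYP-D3(BJ)/def2-SVP in the gas phase. The blind forecast of 44.0 kcal/mol for the barrier in electronic energy above the reactant at its lowest located minimum at ωB97M-V/def2-TZVP//B3LYP-D3(BJ)/def2-SVP in the gas phase lies 4.3 kcal/mol under the calculated value. The whole step comes with a 7.1 kcal/mol reaction energy in electronic energy between the separate, relaxed molecules of the two sides at ωB97M-V/def2-TZVP//B3LYP-D3(BJ)/def2-SVP in the gas phase. The blind forecast of 6.0 kcal/mol for the reaction energy in electronic energy between the separate, relaxed molecules of the two sides at ωB97M-V/def2-TZVP//B3LYP-D3(BJ)/def2-SVP in the gas phase lies 1.1 kcal/mol under the calculated value and counts as a hit.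

Now for the kinds of energy. Take zero-point energy first: going from electronic energy to electronic energy with zero-point energy at B3LYP-D3(BJ)/def2-SVP in the gas phase lowers the barrier, counted from the reactant at its lowest located minimum, by 4.6 kcal/mol. That leaves a barrier of 43.7 kcal/mol in electronic energy with zero-point energy above the reactant at its lowest located minimum at ωB97M-V/def2-TZVP//B3LYP-D3(BJ)/def2-SVP in the gas phase. With thermal terms, going from electronic energy to enthalpy at B3LYP-D3(BJ)/def2-SVP in the gas phase lowers the barrier, counted from the reactant at its lowest located minimum, by 5.0 kcal/mol, and the figure becomes a barrier of 43.3 kcal/mol in enthalpy above the reactant at its lowest located minimum at ωB97M-V/def2-TZVP//B3LYP-D3(BJ)/def2-SVP in the gas phase.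

The free energy of activation is the free-energy difference between the saddle point and the reactant, the quantity that enters a rate expression. Here going from electronic energy to free energy (harmonic, 1 atm) at B3LYP-D3(BJ)/def2-SVP in the gas phase lowers the barrier, counted from the reactant at its lowest located minimum, by 4.1 kcal/mol. The result is a barrier of 44.3 kcal/mol in free energy (harmonic, 1 atm) above the reactant at its lowest located minimum at ωB97M-V/def2-TZVP//B3LYP-D3(BJ)/def2-SVP in the gas phase. The Grimme treatment of low modes gives a barrier of 44.2 kcal/mol in free energy (low modes after Grimme, 1 atm) above the reactant at its lowest located minimum at ωB97M-V/def2-TZVP//B3LYP-D3(BJ)/def2-SVP in the gas phase. Changing the standard state gives a barrier of 44.3 kcal/mol in free energy (harmonic, 1 M) above the reactant at its lowest located minimum at ωB97M-V/def2-TZVP//B3LYP-D3(BJ)/def2-SVP in the gas phase, and with both changes there is a barrier of 44.2 kcal/mol in free energy (low modes after Grimme, 1 M) above the reactant at its lowest located minimum at ωB97M-V/def2-TZVP//B3LYP-D3(BJ)/def2-SVP in the gas phase.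

The remaining choice is where the count starts, and the path's own end on the reactant side offers a second zero, with a barrier of 48.1 kcal/mol in electronic energy above the minimum at the reactant end of the path at ωB97M-V/def2-TZVP//B3LYP-D3(BJ)/def2-SVP in the gas phase.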